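`C=C[N:7]=[N+:3]=[N-:8].CC(C)O[CH:4]=[C:1](C)C`

Both reactions start from the same alkene, `CC(C)O[CH:4]=[C:1](C)C`, and both join it to an azide. C4 carries the isopropoxy oxygen and one hydrogen, C1 carries two methyl groups, and a double bond joins the two carbons. The azide chain runs N7, N3, N8, with N3 in the middle and N8 at the free end. The vinyl case is drawn in full as `C=C[N:7]=[N+:3]=[N-:8].CC(C)O[CH:4]=[C:1](C)C>>C=C[N:7]1[N:3]=[N:8][C:1](C)(C)[C@H:4]1OC(C)C`. Two bonds form, N7-C4 and N8-C1, and a ring of five atoms closes, made up of N7, N3, N8, C1 and C4. In the same step, C4-C1 drops to a single bond, as does N7-N3.

The one change is the group on N7: vinyl in `C=C[N:7]=[N+:3]=[N-:8]`, cyanomethyl in `N#CC[N:7]=[N+:3]=[N-:8]`. N7 gains a bond in this step: the varied group stands directly on a reacting atom. Two questions are open. How high is the barrier in each member? And what happens at each transition state to the bond on N7, and to the bond at the other end of the azide?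

The setting, unless another is named: electronic energy, ωB97M-V/def2-TZVP//B3LYP-D3(BJ)/def2-SVP, the gas phase, with a barrier measured from the separated molecules. In the calculation, from the cyanomethyl member to the vinyl member the barrier in electronic energy above the separated molecules at ωB97M-V/def2-TZVP//B3LYP-D3(BJ)/def2-SVP in the gas phase goes up by 3.6 kcal/mol, from 14.8 kcal/mol to 18.4 kcal/mol.

At each transition state the reacting atoms form a ring of five atoms. The bond orders are of Wiberg's kind, in the IAO basis, at B3LYP-D3(BJ)/def2-SVP. The varied group stands on N7. The bond to ask about next is N7-C4: how long is it in each member? N7-C4 at the transition state of the cyanomethyl member, 2.38 Å, is longer than that bond at the transition state of the vinyl member, 2.32 Å. At the other end of the azide, the optimised structures show N8-C1 measuring 1.99 Å at the transition state of the cyanomethyl member and N8-C1 measuring 2.02 Å at the transition state of the vinyl member.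

Within each member, which of the two new bonds has come further? At the transition state of the cyanomethyl member, N7-C4 is less advanced than N8-C1, and N8-C1 is further along than N7-C4 at the transition state of the vinyl member. How evenly is the change shared between the two bonds? The two members are about the same in the share of its change in bond order that N7-C4 has made and the share of its change in bond order that N8-C1 has made, all at the transition state. Where on the path do the saddle points lie? The transition state is early in both members.

The step ends in the ring compounds `C=CN1N=NC(C)(C)[C@H]1OC(C)C` and `CC(C)O[C@H]1N(CC#N)N=NC1(C)C`. Computed for these two rings, the reaction energy in electronic energy between the separate, relaxed molecules of the two sides at ωB97M-V/def2-TZVP//B3LYP-D3(BJ)/def2-SVP in the gas phase for the vinyl member, -35.0 kcal/mol, is higher than that for the cyanomethyl member, -38.4 kcal/mol. How do the two barriers stand at the method used for the geometries? The barrier in electronic energy above the separated molecules at B3LYP-D3(BJ)/def2-SVP in the gas phase for the cyanomethyl member, 7.7 kcal/mol, is lower than that for the vinyl member, 11.3 kcal/mol.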